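Look at the two structures with me, `C=[CH:5][C:3](=O)/[CH:1]=[C:7](/N)O` and `C=[CH:5][C:7](N)(O)[CH:1]=[C:3]=O`. The forecaster thought at once of a vinyl group changing its seat within one molecule. What can you read off the drawing yourself? C5 is the vinyl carbon bonded to C3 in the reactant. In the product it is bonded to C7. So C3-C5 breaks and C7-C5 forms. C1 is bonded to both C3 and C7, so the reacting atoms C5, C3, C1 and C7 form a ring of four. C7-C1 drops to a single bond, and C3-C1 rises to a double bond.

How did the reasoning go on? The forecaster reasoned that the amino and hydroxyl groups on C7 push electrons toward the carbonyl group. It reasoned that C5 would therefore arrive at C7 like a carbanion adding to a carbon with positive character. The forecaster thought that this polarisation should ease the shift. Yet it expected a price for giving up a strong carbon-carbon single bond, and it expected a further price for creating a ketene. The forecaster concluded that the product should lie above the reactant. It inferred that the transition state should therefore be late. Both changing bonds were expected to be stretched, and the breaking one was guessed to be the longer of the two.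

Now to the saddle point itself. What are the two distances there? The calculation gives C7-C5 at 2.01 Å and C3-C5 at 1.89 Å at the transition state. A word on terms: by bond order is meant the Wiberg bond order in the IAO basis, by charge the IAO charge, at B3LYP-D3(BJ)/def2-SVP on the data set's geometries. On how far each bond has come: C7-C5 has made 45% of its change in bond order at the transition state, and C3-C5 has made 54% of its change in bond order. The calculation also gives a synchronicity of 0.91 at the transition state. And where does the charge sit? The calculation puts a charge of -0.26 e on C5 at the transition state, next to a charge of 0.37 e on C3 and a charge of 0.41 e on C7.

How high is the saddle point? You need the convention before any energy: energies are given in electronic energy at B3LYP-D3/TZVP in the gas phase, unless something else is named, and a barrier is counted from the reactant as the data set optimised it on its own. The energies are the RGD1 data set's own, at B3LYP-D3/TZVP; the set assigned the saddle point to this reaction with a trained classifier and reports no path followed from it at a DFT level; bond orders and charges are ours, at B3LYP-D3(BJ)/def2-SVP on the data set's geometries. For the forward direction the calculation gives a barrier of 78.6 kcal/mol in electronic energy at B3LYP-D3/TZVP in the gas phase (above the reactant as the data set optimised it on its own). Between the two sides it gives a reaction energy of 34.8 kcal/mol in electronic energy at B3LYP-D3/TZVP in the gas phase (between the molecules of the two sides, each as the data set optimised it on its own). For the way back it gives a 43.8 kcal/mol reverse barrier in electronic energy at B3LYP-D3/TZVP in the gas phase (above the product as the data set optimised it on its own).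

Now take the guesses one by one. On the forming bond: the blind forecast of 2.05 Å for C7-C5 at the transition state came out 0.04 Å too long, which counts as a hit. On the breaking bond: the forecast of 2.15 Å for C3-C5 came out 0.26 Å too long. On the position of the saddle point: the blind forecast that the transition state would be late does not hold: this is a central transition state. On the height: the blind forecast of 49.0 kcal/mol for the barrier in electronic energy at B3LYP-D3/TZVP in the gas phase (above the reactant as the data set optimised it on its own) came out 29.6 kcal/mol too low.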